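`O=C1[CH2:3][N:2]([C:5](=[O:4])[N:1](C)C)[CH2:6]CN1c1c2c(nccc2)c(c(-c2nnc(o2)Cc2ccc(F)cc2)n1)O`

A piperazinone ring carries a urea on its amine nitrogen, N2, and its lactam nitrogen joins a naphthyridine, a pair of fused aromatic rings. That fused system bears a hydroxyl group and an oxadiazole ring, and a methylene group links the oxadiazole to a para-fluorophenyl ring. The molecule is `O=C1[CH2:3][N:2]([C:5](=[O:4])[N:1](C)C)[CH2:6]CN1c1c2c(nccc2)c(c(-c2nnc(o2)Cc2ccc(F)cc2)n1)O`. The moving part is the bond C5-N2, which ties the urea carbon C5 to the ring nitrogen, while N1, with its methyl groups, stays on the other side of C5. What happens here is a turn around the bond from carbon to nitrogen in a urea. The ring methylene carbons C3 and C6 both sit on N2, and C3 stands beside the lactam carbonyl. Energies and coordinates come from the neural network potential OrbMol v2.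

The forecaster saw the kind of step, the drawing and a short note on the start, and no number, and it began from the competition of N1 and N2 for the same carbonyl, which left C5-N2 only partly double. Crowding between the dimethylamino group and the ring methylene groups, it reasoned, already twisted the start and made both nitrogens somewhat pyramidal, and it therefore placed the barrier below that of a simple amide. It judged that the ring pinned back C3 and C6, while the lactam carbonyl on C3 made N2 a slightly poorer donor, a small help in breaking its conjugation. At the transition state it pictured the ring plane standing roughly perpendicular to the urea plane, with N2 strongly pyramidal and its lone pair out of conjugation. N1, it thought, would compensate by donating harder, flattening and shortening its bond to C5. It gave the distant aromatic system almost no part and took C3 and C6 to be alike enough in size for the start and end to lie nearly level. The C5-N2 axis, it concluded, would stretch toward a nearly single-bond value.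

Turn now to the calculation. Energies are gas-phase electronic energy, measured from the starting form, where nothing else is named. The rotation has a 5.0 kcal/mol barrier in electronic energy. The barrier belongs to one starting conformer. How does the forecast stand against this figure? The guess for the barrier in electronic energy, 9.5 kcal/mol, proved 4.5 kcal/mol too high. The same step carries a free energy barrier of 5.2 kcal/mol at 298 K and one atmosphere (Grimme's treatment of low modes). OrbMol v2 was trained to match ωB97M-V with def2-TZVPD. The end lies at 0.0 kcal/mol in electronic energy against the start, which counts as level. In free energy at 298 K the end lies at -0.2 kcal/mol against the start.

Follow the atoms on N2 next. C6 and C3 trade places: C6 is on the side of O4 at the outset, C3 at the finish. The torsion angle O4-C5-N2-C6 goes from about 5° through 60° at the top to about 130°. At the outset the torsion O4-C5-N2-C3 is about -125°, at the top -59°, at the finish about -5°. At the top both groups on N2 lean toward O4, one on each face of the carbonyl plane.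

Now read the axis itself. At the outset C5-N2 is 1.40 Å, at the top 1.44 Å, at the finish 1.40 Å. The forecast of 1.44 Å for the axis at the transition state met the computed value. The other bonds of C5 complete the picture. At the outset C5-N1 is 1.37 Å, at the top 1.35 Å, at the finish 1.38 Å. C5-O4 keeps the value 1.22 Å from start to end. A full answer ends at N2. The angle sum at N2 reads about 330° at the top, against 342° at the outset and 345° at the finish. Only one of the two paths over the top was computed.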